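Bonds to make and break in `C/[CH:3]=[N:6]\N[CH2:5][CH:8]=O>>C[C@H:3]([N:6]1N[CH2:5]1)[CH:8]=O`: C8-C3 and C5-N6 form, C5-C8 breaks. The bonds that change in this step: a carbon-carbon bond forms, a carbon-nitrogen bond forms, a carbon-carbon bond breaks and a carbon-nitrogen double bond becomes a single bond; the members of its class, steps that start from one molecule, drawn from a public data set and recomputed here, share this pattern. In the steps of one class the same bonds change and the same ones share an atom; the members have at most 10 non-hydrogen atoms. The reactant is an open-chain hydrazone of acetaldehyde, neutral as drawn, like the product. C3 carries a methyl group and one hydrogen and is double-bonded to N6. N6 is bonded to a second nitrogen, which carries one hydrogen and links to the methylene carbon C5. C5 holds the formyl carbon C8, which carries one hydrogen and the carbonyl oxygen, at the other end of the chain from the methyl group. C5 and N6 are both bonded to the second nitrogen, and that nitrogen carries no label of its own. In the same step C3-N6 drops to a single bond. At the saddle point of the calculation, C3, N6, C5 and C8 form a ring of four atoms. The product is a diaziridine: C5-N6 closes a three-membered ring made of N6, C5 and the second nitrogen, with C5 as the ring methylene between the two nitrogens. C3 is a stereocentre as drawn and bears the methyl group, one hydrogen, the ring nitrogen N6 and the formyl group, now attached through C8-C3. Geometries from B3LYP-D3(BJ)/def2-SVP; on them electronic energies in the gas phase, barriers from the minimum at the reactant end of the path. This step's barrier is 97.3 kcal/mol at M06-2X/def2-TZVP and 98.2 kcal/mol at ωB97M-V/def2-TZVP: it moves by +0.9 kcal/mol. For that change the class's median is +0.7 kcal/mol over 101 steps computed alike; eight of ten lie between -1.2 kcal/mol and +2.2 kcal/mol; this step lies inside that span. Here the allowance outweighs the class's median move, +0.7 kcal/mol; for a next step of this class computed alike, add the class's median to its barrier at M06-2X/def2-TZVP and allow 1.9 kcal/mol either way for the barrier at ωB97M-V/def2-TZVP: eight of ten or more of the counted steps lay inside. If nothing is added, this step's barrier at M06-2X/def2-TZVP is 0.9 kcal/mol off the one at ωB97M-V/def2-TZVP; once the median is added the distance is 0.2 kcal/mol (the sum: 98.0 kcal/mol): within the allowance. This step belongs to the 101 steps counted.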